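How high must the system climb in the step `O=C(CC/C=C(/C)c1ccc(cc1Cl)C)N(c1[c:2]cc(-c2ccc(cc2)CC(O)=O)cc1Cl)C[CH:7]=[CH2:8]>>c1(cc(ccc1/C(C)=C\CCC(N1C[CH:7][CH2:8][c:2]2c1c(Cl)cc(c2)-c1ccc(CC(=O)O)cc1)=O)C)Cl`, and where does it end? In the reactant, the unpaired electron sits on the ring carbon C2. Its neighbour in the ring carries the amide nitrogen, and its other neighbour carries a hydrogen. The same nitrogen bears the allyl group, in which C7 is the inner alkene carbon and C8 the terminal one. It also bears an acyl chain with a trisubstituted alkene, drawn unchanged on both sides. A chlorine stands on the ring carbon next to the nitrogen-bearing carbon, on the side away from C2. In kind, the step is a six-membered ring closure by an aryl radical on an allyl group. One bond forms, C8-C2. C8-C7 becomes single, and the product is drawn with the unpaired electron on C7. The new ring holds C2, C8, C7, the methylene carbon of the allyl group, the nitrogen and the nitrogen-bearing ring carbon.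

How far apart are C8 and C2 in the transition state, and how far has the alkene bond stretched there? The computation finds C8-C2 measuring 2.35 Å at the saddle, against a C8-C2 distance of 1.51 Å at the end of the path. The alkene bond C8-C7 shows C8-C7 measuring 1.32 Å at the start of the path, a C8-C7 distance of 1.34 Å at the transition state and a C8-C7 distance of 1.49 Å at the product end of the path.

What does this geometry cost in energy? Here, gas-phase electronic energy is meant, counted from the minimum at the start of the path. The origin of both geometries and energies is the neural network potential OrbMol v2. The step has a barrier that comes to 2.9 kcal/mol. And where does it end? For the product, the calculation places a -40.8 kcal/mol reaction energy from start to end of the path. One initial conformer underlies the barrier. The potential was built to copy ωB97M-V/def2-TZVPD.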